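Two structures and an arrow are all there is at the outset: `C[C:3]1=[CH:8][CH:2]=[CH:5]C1.CCC[CH:4]=[O:1]>>CCC[C@H:4]1[C@:3]2(C)C[C@@H:5]([CH:2]=[CH:8]2)[O:1]1`. The forecaster thought first of how unlike the two new contacts would be. It pictured an electrophilic carbonyl carbon at one end and a carbonyl oxygen reluctant to give up its double bond at the other. As drawn, from left to right, this step is a hetero-Diels-Alder reaction of a diene with a heterodienophile. Partner A is `C[C:3]1=[CH:8][CH:2]=[CH:5]C1`, which bears C2, C3, C5 and C8, and partner B is `CCC[CH:4]=[O:1]`, which bears O1 and C4.

What would that mean for the lengths at the transition state? The forecaster reasoned that both bonds would form in one step. It expected C5-O1 to stay clearly longer than C3-C4 there. The methyl group on C3 should also keep C3-C4 somewhat stretched.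

And how high should the climb be? The forecaster reasoned that a simple aldehyde would be a poor partner for a neutral diene. It thought that the propyl group would make the carbonyl less electrophilic, and that the methyl group would add cost at the quaternary centre being formed. The forecaster assumed no activating acid, and it reasoned from these points to a figure for the barrier.

Where on the path should the transition state stand? The forecaster concluded that one bond would be fairly formed and the other barely begun, and that the ring would have lost much of its conjugation. It judged that the transition state would be central.

Now the calculation. How many stages does its path have? The path has a single stage. What has to be known next is the distance across each new contact. The new bond C3-C4 ends with a C3-C4 distance of 1.57 Å at the product end of the path. The optimised structure has a C3-C4 distance of 1.99 Å at the transition state; the forecast of 2.05 Å for C3-C4 turned out 0.06 Å too long, which counts as a hit. The other new bond, C5-O1, ends with a C5-O1 distance of 1.45 Å at the product end of the path. For this contact the optimised structure has a C5-O1 distance of 2.03 Å at the transition state. The forecast of 2.30 Å for C5-O1 turned out 0.27 Å too long.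

Distances alone leave open how much the bonding has changed, and the terms for that need fixing. Charges are IAO charges and bond orders are Wiberg bond orders in the IAO basis, at B3LYP-D3(BJ)/def2-SVP. The drawing sets the course of the older bonds: C4-O1, C3-C8 and C2-C5 each drop to a single bond, and C8-C2 rises to a double bond. The ring bonds stand at a C8-C2 bond order of 1.47 at the transition state, a C3-C8 bond order of 1.30 and a C2-C5 bond order of 1.39. The carbonyl bond has a C4-O1 bond order of 1.39. And the new bonds? The bond order of C3-C4 at the transition state, 0.49, is larger than that of C5-O1, 0.36. C3-C4 has covered 52% of the way to its product bond order at the transition state, and C5-O1 has covered 40% of the way to its product bond order. On average the two forming bonds stand at 46% of their change in bond order, with a synchronicity of 0.86 at the transition state. On the place of the transition state along the path, the blind forecast that the transition state would be central holds: the transition state is central.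

Has charge passed between the molecules by this point? Partner A has given up 0.25 e of charge at the transition state, and partner B has taken up 0.25 e of charge at the transition state. At the diene terminus C5 the calculation has a charge of -0.16 e on C5 at the reactant end of the path and then a charge of 0.01 e on C5 at the transition state.

Energies come next, and their terms have to be fixed: here the level is ωB97M-V/def2-TZVP//B3LYP-D3(BJ)/def2-SVP in the gas phase, energies are told in electronic energy and a barrier is measured from the separated molecules, save where something else is named. Which frontier orbitals face each other across the narrower gap? The gap from the HOMO of partner B to the LUMO of partner A at B3LYP-D3(BJ)/def2-SVP, 6.5 eV, is larger than the gap from the HOMO of partner A to the LUMO of partner B at B3LYP-D3(BJ)/def2-SVP, 5.0 eV. What does each partner pay to reach its shape at the transition state? The electronic distortion energy of partner A at B3LYP-D3(BJ)/def2-SVP in the gas phase, 23.8 kcal/mol, is larger than that of partner B, 17.0 kcal/mol. Against this stands an electronic interaction energy of -22.5 kcal/mol between the two distorted partners at the transition state at B3LYP-D3(BJ)/def2-SVP in the gas phase.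

Does a surrounding continuum move the barrier? Going from the gas phase to the SMD (solvation model based on density) continuum model of toluene at B3LYP-D3(BJ)/def2-SVP, in electronic energy, raises the barrier, counted from the separated molecules, by 1.8 kcal/mol. Going from the gas phase to the SMD (solvation model based on density) continuum model of acetonitrile at B3LYP-D3(BJ)/def2-SVP, in electronic energy, raises the barrier, counted from the separated molecules, by 2.0 kcal/mol. What lies at the far end of the path? There stands a reaction energy that comes to -10.8 kcal/mol between the separate, relaxed molecules of the two sides, in electronic energy at ωB97M-V/def2-TZVP//B3LYP-D3(BJ)/def2-SVP in the gas phase.

Last comes the climb itself, told across several methods. Keeping the structures of the saddle point and of the minima on both sides as B3LYP-D3(BJ)/def2-SVP gave them, the barrier in electronic energy above the separated molecules in the gas phase is 18.4 kcal/mol at B3LYP-D3(BJ)/def2-SVP, 25.3 kcal/mol at B3LYP/6-31G(d), 15.5 kcal/mol at PBE0-D3(BJ)/def2-SVP, 22.1 kcal/mol at ωB97X-D/6-311+G(d,p) and 21.2 kcal/mol at ωB97M-V/def2-TZVP. The blind forecast of 26.0 kcal/mol for the barrier in electronic energy above the separated molecules at ωB97M-V/def2-TZVP//B3LYP-D3(BJ)/def2-SVP in the gas phase turned out 4.8 kcal/mol too high.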